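The question: in the step `C=C[C:9]#[N+:6][O-:1].COC(=O)[C:8]#[C:4]C(F)(F)F>>C=C[c:9]1[n:6][o:1][c:8](C(=O)OC)[c:4]1C(F)(F)F`, which bonds change between the labelled atoms, and how high is its barrier?

In the first molecule, `C=C[C:9]#[N+:6][O-:1]`, a vinyl group sits on C9. This carbon is joined by a triple bond to N6, which carries a formal positive charge and is bonded to O1, the atom with the formal negative charge. In the second molecule, `COC(=O)[C:8]#[C:4]C(F)(F)F`, the reacting atoms C8 and C4 are the two carbons of a triple bond. C8 bears a methyl ester group and C4 bears a trifluoromethyl group, and the two ends of the alkyne are therefore different.

The step drawn here, read from left to right, is a 1,3-dipolar cycloaddition of a nitrile oxide to an alkyne.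

Two bonds form. C9-C4 joins the carbon of the nitrile oxide to the alkyne carbon with the trifluoromethyl group, and O1-C8 joins the oxygen of the nitrile oxide to the alkyne carbon with the ester group. The drawn reaction thus pairs carbon with the trifluoromethyl end and oxygen with the ester end. As drawn, no bond breaks. The triple bond C9-N6 and the triple bond C4-C8 each appear as a double bond of the ring when the product is written with alternating bonds. The double bond of the vinyl group, the ester group and the trifluoromethyl group are drawn alike on both sides. What is new in the product is a neutral five-membered isoxazole ring of O1, N6, C9, C4 and C8, in which C9 bears the vinyl group, C4 the trifluoromethyl group and C8 the ester group.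

Gas phase, electronic energies, barriers from the separated molecules; the geometries come from B3LYP-D3(BJ)/def2-SVP. This step's barrier reads 13.3 kcal/mol at M06-2X/def2-TZVP and 10.3 kcal/mol at ωB97M-V/def2-TZVP, a move by -3.0 kcal/mol. Among the 107 steps of its class computed alike the median move is -2.9 kcal/mol; between -3.8 kcal/mol and -1.5 kcal/mol lie eight of ten: this step lies inside that span. The barrier at M06-2X/def2-TZVP with the class's median added came within 1.4 kcal/mol of the barrier at ωB97M-V/def2-TZVP in eight of ten or more of these steps: allow for as much on a next step of the class. For this step too the sum came within the allowance: 10.4 kcal/mol, 0.1 kcal/mol from its barrier at ωB97M-V/def2-TZVP.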